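A: Start with the groups on the reacting atoms, as drawn: `O=c1ccc(-c2cc(C[C@]3([OH:2])CC[C@H](Cc4ccc(Cl)cc4)CC3)no2)c[nH]1.CC(C)[C:3](=O)[n+:6]1ccc(N2CCCC2)cc1.CC(C)C(=O)[O-:9]>>CC(C)[C:3](=O)[O:2][C@]1(Cc2cc(-c3ccc(=O)[nH]c3)on2)CC[C@@H](Cc2ccc(Cl)cc2)CC1.CC(C)C(=O)[OH:9].c1c[n:6]ccc1N1CCCC1`. O2 is the hydroxyl oxygen, and H2 is its hydrogen. O2 sits on a ring carbon that bears no hydrogen, and that carbon also carries a methylene arm to the isoxazole. C3 is a carbonyl carbon with an isopropyl group on it. It is bonded to N6, the positively charged nitrogen of a pyridinium ring, and that ring carries a pyrrolidine opposite N6. O9 is an oxygen of the negatively charged isobutyrate.

B: Which bonds must change?

A: O2-C3 forms and H2-O9 forms, while C3-N6 breaks and O2-H2 breaks. In kind, the step is an acyl transfer from an acyl pyridinium ion to an alcohol, with a carboxylate taking the proton.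

B: What should one expect from the structures?

A: The forecaster was shown the drawings, the changing bonds, the method and what was asked, and no number. The forecaster reasoned that the carboxylate should sit close to the cation in the gas phase. It reasoned that this binding should stabilize the reactants. The forecaster argued that charge would stay partly separated at the saddle point, and that this should raise the barrier. The forecaster thought the acyl pyridinium should be a very strong electrophile. It reasoned that losing the proton to the carboxylate should make O2 much more nucleophilic. The forecaster judged these effects against each other to reach a figure for the barrier.

B: And the leaving group?

A: The forecaster reasoned that the pyridine should be an excellent leaving group. It concluded that a tetrahedral intermediate should be unlikely to persist, and that the step should be concerted. It expected C3-N6 to be stretched at the saddle point.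

B: The proton?

A: The forecaster reasoned, mistakenly, that developing alkoxide character at O2 should need neutralizing; what loss of the proton neutralizes is the developing oxonium character of the attacking oxygen. It expected H2 to sit close to O9 in the transition state.

B: What does the saddle point look like?

A: The computed structure has lengths of 1.82 Å for O2-C3 and 1.17 Å for H2-O9 and 1.57 Å for C3-N6 and 1.25 Å for O2-H2 in the transition state. The forecast of 1.95 Å for C3-N6 is 0.38 Å longer than the calculated value. Turning to the proton, the forecast of 1.08 Å for H2-O9 is 0.09 Å shorter than the calculated value.

B: What are the reference values for these bonds?

A: The two bonds that break show a C3-N6 separation of 1.47 Å at the reactant end and O2-H2 measuring 1.00 Å at the reactant end. The two that form show O2-C3 measuring 1.34 Å at the path's end and H2-O9 measuring 1.02 Å at the product end of the path.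

B: And the electrons at the saddle point?

A: Wiberg bond orders are those of GFN2-xTB. The two bonds at O2 show O2-C3 with a bond order of 0.45 at the transition state and O2-H2 with a bond order of 0.35. The other two show H2-O9 with a bond order of 0.47 and C3-N6 with a bond order of 0.76.

B: What is the barrier?

A: The zero is the minimum on the reactant side, with gas-phase electronic energy; in that minimum the molecules lie together as one complex. The geometries and energies were taken from OrbMol v2, a neural network potential. The potential was built to copy ωB97M-V/def2-TZVPD. Electronic energies were corrected by a small network trained on similar steps at the potential's target DFT level. The calculation finds a 15.6 kcal/mol barrier. The blind forecast of 14.0 kcal/mol for the barrier lies 1.6 kcal/mol under the calculated value. The start is one located arrangement of the partners, in one conformer, which need not be the lowest.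

B: And the products?

A: For them the calculation shows a reaction energy of -16.0 kcal/mol from one end of the path to the other, where the products lie together as one complex. Zero-point energy is not part of the electronic energies, and a hydrogen moves in this step. Not drawn is a hydrogen bond at the end, from the former H2 to N6. The path ends with the pyridine off the carbon, and a shallow adduct in between cannot be ruled out at the reference level.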